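`C/[C:4](O)=[CH:3]/[N:2]=[CH:5]/N`

The bonds that have to be made or changed are C4-C5, C4-C3, C3-N2 and C5-N2, and the reaction as drawn is `C/[C:4](O)=[CH:3]/[N:2]=[CH:5]/N>>C[C:4]1(O)[CH:3]=[N:2][CH:5]1N`. A carbon-carbon bond forms, a carbon-nitrogen single bond becomes a double bond, a carbon-carbon double bond becomes a single bond and a carbon-nitrogen double bond becomes a single bond: this pattern the step shares with the other members of its class, steps that start from one molecule, all from a public data set, all recomputed alike. Membership goes by the changing bonds and by which of them share an atom, not by what else the molecule bears; the largest member has 10 non-hydrogen atoms.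

The starting material is an open chain with a double bond at each end of its reacting stretch. C4 is an enol carbon: it carries a methyl group and a hydroxyl group and is double-bonded to C3. C3 carries one hydrogen and has a single bond to N2. N2 is double-bonded to C5, and C5 carries one hydrogen and an amino group. C4 and C5 are the two ends of the stretch, and as drawn nothing joins them. The new bond is C4-C5, which closes the chain on itself. C4-C3 drops to a single bond, C3-N2 rises to a double bond, and C5-N2 drops to a single bond. The product is a four-membered ring holding one nitrogen, with its one double bond between C3 and N2. C4 now has four single bonds, to its methyl group, its hydroxyl group and its two ring neighbours, and C5 bears its hydrogen and amino group on the ring beside it.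

Both barriers are electronic energies in the gas phase, counted from the minimum at the reactant end of the path, on geometries from B3LYP-D3(BJ)/def2-SVP. 48.9 kcal/mol at B3LYP/def2-SVP, 48.1 kcal/mol at B3LYP-D3(BJ)/def2-SVP: this step's barrier moves by -0.8 kcal/mol between the two. Among the 289 steps of its class computed alike the median move is -0.3 kcal/mol; between -0.8 kcal/mol and +0.1 kcal/mol lie eight of ten: this step lies at the lower edge of that span. In the median the class hardly moves, by -0.3 kcal/mol: what matters is the allowance; for a next step of this class computed alike, add the class's median to its barrier at B3LYP/def2-SVP and allow 0.5 kcal/mol either way for the barrier at B3LYP-D3(BJ)/def2-SVP: eight of ten or more of the counted steps lay inside. This step's own barriers, 48.9 kcal/mol at B3LYP/def2-SVP and 48.1 kcal/mol at B3LYP-D3(BJ)/def2-SVP, differ by 0.8 kcal/mol; the sum with the median, 48.6 kcal/mol, is 0.5 kcal/mol off, within the allowance. This step belongs to the 289 steps counted.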